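`CC(=O)[C@@:6]1([O:1][C:9](C)=[O:3])CCCC[CH2:7]1`

Two groups sit on C6 of the reactant: an acetyl group and an acetate group bound through O1, while the neighbouring ring carbon C7 bears H7 and a further hydrogen. The reaction as drawn is `CC(=O)[C@@:6]1([O:1][C:9](C)=[O:3])CCCC[CH2:7]1>>C[C:9]([OH:3])=[O:1].CC(=O)[C:6]1=[CH:7]CCCC1`. The step drawn here, read from left to right, is an ester pyrolysis (syn elimination of an acid from a carboxylic or carbonic ester). The reactant `C[C:9](=[O:3])[O:1][C:6]1(C(C)=O)CCCC[CH2:7]1` is an ester of acetic acid built on a six-membered carbon ring. Its ester carbon C9 holds a methyl group, the single-bonded oxygen O1 and the double-bonded oxygen O3. Beyond O1 and the carbonyl carbon of the acetyl group, C6 is bonded to two ring carbons, one of them C7, and it bears no hydrogen. The product side has two molecules. One is acetic acid, `C[C:9](=[O:1])[OH:3]`, with the former H7 on O3 and with O1 as its carbonyl oxygen. The other is `CC(=O)[C:6]1=[CH:7]CCCC1`, a cyclohexene with the acetyl group on C6, one end of its ring double bond. H7 passes from C7 to O3: the bond H7-O3 forms and H7-C7 breaks. The bond C6-O1 breaks too. C7-C6 rises to a double bond, O1-C9 rises to a double bond, and C9-O3 drops to a single bond. Electronic energies in the gas phase are used throughout; one set of geometries, optimised at B3LYP-D3(BJ)/def2-SVP, serves both levels; reaction energies are differences between the separate, relaxed molecules of the two sides. This step's reaction energy is 15.4 kcal/mol at B3LYP-D3(BJ)/def2-SVP and 13.5 kcal/mol at ωB97M-V/def2-TZVP; the shift is -1.9 kcal/mol. Over 220 counted steps of this class, the same change of level shifts the reaction energy by -2.0 kcal/mol in the median, by -3.3 kcal/mol to -0.9 kcal/mol in eight of ten; among those counted, this step lies inside that span. As to a further step of the class, take 2.0 kcal/mol off its reaction energy at B3LYP-D3(BJ)/def2-SVP to estimate the one at ωB97M-V/def2-TZVP, with a margin of 1.3 kcal/mol, that span's farthest reach from its median; the margin is on the shift between the two levels alone, not on how accurate either level is. This step by the rule: 15.4 kcal/mol less 2.0 kcal/mol comes to 13.4 kcal/mol; the value computed at ωB97M-V/def2-TZVP is 13.5 kcal/mol; the difference, 0.1 kcal/mol, is inside the margin.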